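`[Rh+2:6]<-1<-2<-3<-4(<-[n:1]5c(-c6[cH:4]cncc6)cc(-c6cccs6)[nH]c5=O)(<-[c]5(C)[c]1(C)[c-]2([c]3([c]45C)C)C)[O:3]C(C(C)(C)C)=[O:5]`

The organic partner is a pyrimidinone, attached to Rh6 through its ring nitrogen N1, with a carbonyl on one neighbouring carbon and a pyridine ring on the other; a thiophene ring sits further round, and C4 is the pyridine carbon beside the bond between the two rings. The step reads `[Rh+2:6]<-1<-2<-3<-4(<-[n:1]5c(-c6[cH:4]cncc6)cc(-c6cccs6)[nH]c5=O)(<-[c]5(C)[c]1(C)[c-]2([c]3([c]45C)C)C)[O:3]C(C(C)(C)C)=[O:5]>>[Rh+2:6]<-1<-2<-3<-4<-5(<-[c]6([c]1(C)[c-]2([c]3(C)[c]46C)C)C)([c:4]1cnccc1-c1cc([nH]c(=O)[n:1]15)-c1sccc1)<-[O:3]=C(C(C)(C)C)[OH:5]`. The step is a carbon-hydrogen cleavage at rhodium in which a bound carboxylate takes the hydrogen. As drawn, Rh6-C4 and H4-O5 form, and C4-H4 breaks. The neural network potential OrbMol v2 gave both geometries and energies. At the start Rh6 carries pentamethylcyclopentadienyl and pivalate, and the new ring made by the step runs through Rh6, N1, the two carbons joining the rings and C4, five members in all. The system carries a single positive charge overall, with no counterion. The start is the form with one carboxylate arm free, and the cost of reaching it from the chelate is left out.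

A blind forecaster, given the kind of step, the drawing and a short note on the start and no number, judged the rhodium centre a good platform for this cleavage, its electron-rich ring paired with a cationic, still electrophilic metal. It saw N1 directing the pyridine ring to bring C4-H4 near the metal, at the price of twisting that ring towards the plane of the pyrimidinone while the carbonyl beside N1 crowded the metal. It took O5 for a strong internal base, helped by the electron-donating tert-butyl group, but suspected that the starting minimum in the gas-phase cation held a chelate or a close contact that had to be given up. It weighed an electron-poor pyridine that made H4 more acidic against that same ring's weaker donation to rhodium, and settled on a concerted saddle point and a moderate barrier. It pictured the metal-carbon bond as almost formed at the transition state, and the carbon-hydrogen bond as clearly broken with the proton still in transit. It then set a strong metal-aryl bond and a neutral acid held by its carbonyl oxygen against the lost carboxylate-metal ionic bond and the strained ring, and called the step mildly uphill.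

OrbMol v2 approximates ωB97M-V/def2-TZVPD; a small network taught at that level on like steps corrected the electronic energies. Zero-point energy is left out of the electronic energies, while a hydrogen moves in this step. Counting starts at the starting form, with gas-phase electronic energy. The calculation returns a barrier that comes to 7.4 kcal/mol. The path started from a single starting conformer. On the barrier the forecaster offered 19.0 kcal/mol, which is 11.6 kcal/mol too high. The end lies 9.0 kcal/mol below the start, which leaves 16.4 kcal/mol for the reverse step. For end minus start the guess stood at 5.0 kcal/mol, 14.0 kcal/mol too high. At the outset C4-H4 is 1.09 Å, at the top 1.32 Å. The guess for C4-H4 at the saddle point, 1.36 Å, lay 0.04 Å too long. Rh6-C4 measures 2.24 Å at the top, against 2.66 Å at the outset and 2.04 Å at the finish. For Rh6-C4 in the transition state the guess stood at 2.22 Å, 0.02 Å too short. At the top H4-O5 is 1.33 Å, at the finish 0.98 Å, and the angle C4-H4-O5 is 163° at the top. Rh6-N1 passes from 2.12 Å at the outset to 2.11 Å at the top and to 2.10 Å at the finish, and at the outset Rh6-O3 is 2.04 Å, at the top 2.09 Å, at the finish 2.17 Å. The angle N1-Rh6-C4 is 76° at the top and 77° at the finish, and the angle O3-Rh6-C4 is 100° at the top.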